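In the reactant `CCC(=O)[C@H:2]1[C:3](=O)[O:9][C:5]1=C(C)C`, the stereocentre C2 carries one hydrogen and a propanoyl group, C3 carries a carbonyl oxygen, and C5 carries an exocyclic double bond to a carbon bearing two methyl groups. The step as a whole is drawn as `CCC(=O)[C@H:2]1[C:3](=O)[O:9][C:5]1=C(C)C>>CCC(=O)[CH:2]=[C:3]=O.CC(C)=[C:5]=[O:9]`. As drawn, from left to right, this step is a [2+2] cycloreversion of a 4-alkylidene beta-lactone to two ketenes. The four-membered ring of the reactant consists of C2, C3, O9 and C5, and O9 is its one heteroatom. Two of its bonds break: C2-C5 and C3-O9. Each of the other two ring bonds rises to a double bond. C2-C3 rises to a double bond in the ketene `CCC(=O)[CH:2]=[C:3]=O`, where C3 is the central carbon of the cumulated unit and C2 is its end carbon, bonded to the propanoyl group and to one hydrogen. O9-C5 rises to a double bond in the dimethylketene `CC(C)=[C:5]=[O:9]`, where C5 is the central carbon, doubly bonded on one side to O9 and on the other to the carbon with the two methyl groups. C2, a stereocentre in the reactant, is a stereocentre in neither product. A solvent model enters by single points alone, on the geometries optimised in the gas phase; barriers are heights above the reactant at its lowest located minimum; every barrier here is an electronic energy at B3LYP-D3(BJ)/def2-SVP. This step's barrier stands at 48.9 kcal/mol in the gas phase and at 44.6 kcal/mol in a conductor-like polarizable continuum model of acetonitrile: a change of -4.3 kcal/mol. In the class as counted, 55 steps, the shifts centre on a median of -4.7 kcal/mol, with eight of ten inside -7.1 kcal/mol to -2.9 kcal/mol; this step belongs to those counted and lies within that span. If a further step of this class is in question, take 4.7 kcal/mol off the value in the gas phase, and the result estimates that step's barrier in the conductor-like model of acetonitrile, the margin being 2.4 kcal/mol, the span's greatest distance from the median; the margin takes up the spread of the shift: how near a continuum model comes to a real solvent is another matter; more than half of the median shift is margin here (2.4 kcal/mol of 4.7 kcal/mol): the direction carries to a further step, the size much less so. Taking this step as the case, 48.9 kcal/mol less 4.7 kcal/mol is 44.2 kcal/mol; computed in the conductor-like model of acetonitrile, the barrier is 44.6 kcal/mol, so that 0.4 kcal/mol lies between the two, inside the margin; with nothing taken off the gap would be 4.3 kcal/mol.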